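Start with the drawing: `CC(=O)O/[CH:4]=[CH:3]\[CH:1]=[CH2:2].FC[CH:6]=[O:5]>>CC(=O)O[C@@H:4]1[CH:3]=[CH:1][CH2:2][O:5][C@H:6]1CF`. The acetoxy group sits on C4, one end of the diene `[CH2:2]=[CH:1]/[CH:3]=[CH:4]\OC(C)=O`, and C2 at the other end is an unsubstituted methylene end. The other partner is the aldehyde `[O:5]=[CH:6]CF`, whose carbon C6 carries a fluoromethyl group. C4-C6 forms, C2-O5 forms, and a ring of six atoms closes. C1-C2, C3-C4 and C6-O5 drop to single bonds and C3-C1 rises to a double bond.

The one change is in the aldehyde: the second member uses `[O:5]=[CH:6]CC(F)F`, with the same diene. The fluoro member has its single fluorine on the carbon next to C6. In the difluoromethyl member a methylene link stands on C6, and the two fluorines sit on the carbon beyond it.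

From these structures the forecaster reasoned that the acetoxy diene would give electron density to the carbonyl. It reasoned that the barrier would depend on how electron-poor the carbonyl was. Two fluorines should pull harder than one and should make C6 a better partner for C4. That pull should weaken along saturated carbon, but it should still leave a clear difference. The forecaster expected the difluoromethyl member to have the lower barrier, and it guessed a figure for the gap.

The setting, unless another is named: electronic energy, ωB97M-V/def2-TZVP//B3LYP-D3(BJ)/def2-SVP, the gas phase, with a barrier measured from the separated molecules. The blind forecast that the difluoromethyl member would have the lower barrier does not hold: the barrier in electronic energy above the separated molecules at ωB97M-V/def2-TZVP//B3LYP-D3(BJ)/def2-SVP in the gas phase for the fluoro member, 26.0 kcal/mol, is lower than that for the difluoromethyl member, 28.8 kcal/mol. As to the size of the gap, the blind forecast of 1.5 kcal/mol for the gap by which the difluoromethyl member would lie below the other, both barriers taken in electronic energy above the separated molecules at ωB97M-V/def2-TZVP//B3LYP-D3(BJ)/def2-SVP in the gas phase, came out 4.3 kcal/mol too large. Side by side, the barrier in electronic energy above the separated molecules at ωB97M-V/def2-TZVP//B3LYP-D3(BJ)/def2-SVP in the gas phase of the difluoromethyl member lies 2.8 kcal/mol above that of the fluoro member.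

Now the transition states. The bond to ask about is C4-C6, on the carbon that carries the changed group; then comes C2-O5, at the methylene end. The charges on those atoms and the evenness of the two bonds belong to the same question. The bond orders are of Wiberg's kind, in the IAO basis and the charges are IAO charges, at B3LYP-D3(BJ)/def2-SVP. On all of these, the two members are about the same in the mean share of their change in bond order that the two forming bonds have made, the charge on C4, the charge on C2, the charge on C6, the charge on O5 and the synchronicity, all at the transition state. Along the path, the transition state is central in both members.

The step ends in the ring `CC(=O)O[C@@H]1C=CCO[C@H]1CF` for the fluoro member and `CC(=O)O[C@@H]1C=CCO[C@H]1CC(F)F` for the difluoromethyl member. For the two reaction energies, the reaction energy in electronic energy between the separate, relaxed molecules of the two sides at ωB97M-V/def2-TZVP//B3LYP-D3(BJ)/def2-SVP in the gas phase for the fluoro member, -28.7 kcal/mol, and that for the difluoromethyl member, -29.4 kcal/mol, are about the same. Back at the level used for the geometries, the barrier in electronic energy above the separated molecules at B3LYP-D3(BJ)/def2-SVP in the gas phase for the difluoromethyl member, 22.7 kcal/mol, is higher than that for the fluoro member, 20.0 kcal/mol.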